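`C[Si](C)(C)[C@:9]12[CH:7]=[CH:3][C@H:11]([O:2][C:4]1=O)[C:10](Br)=[CH:5]2>>C[Si](C)(C)[c:9]1[cH:7][cH:3][cH:11][c:10](Br)[cH:5]1.O=[C:4]=[O:2]`

`O=[C:4]1[O:2][C@@H:11]2[CH:3]=[CH:7][C@@:9]1(Cl)[CH:5]=[C:10]2Br>>O=[C:4]=[O:2].Cl[c:9]1[cH:7][cH:3][cH:11][c:10](Br)[cH:5]1`

One class holds both reactions shown: taken from left to right as drawn, either one is a retro-Diels-Alder loss of carbon dioxide from the bicyclic adduct of a 2-pyrone and an alkyne.

The single change between the two structures is the group on C9: the trimethylsilyl member carries a trimethylsilyl group there, the chloro member a chlorine atom. On the left-hand side of each reaction stands one bicyclic molecule: a six-membered carbon ring of C9, C7, C3, C11, C10 and C5, with bromine on C10 and a bridge from C9 to C11 through the carbonyl carbon C4 and O2. On the right-hand side stand two molecules: carbon dioxide, built from C4, O2 and the carbonyl oxygen, and a benzene ring of the six ring carbons. In both members C9-C4 and C11-O2 break, and the bridge is gone. The right-hand side holds no bond between atoms that are unbonded on the left. O2-C4 rises to a double bond. C9-C7, C9-C5, C3-C11 and C11-C10, single bonds on the left, gain double-bond character in the benzene ring, and the double bonds C7-C3 and C5-C10 of the left-hand side become bonds of that ring. On the left, the changed group sits on C9, an end of the breaking bond C9-C4. On the right, it stands on C9 of the benzene ring, with C5 between C9 and the bromine-bearing C10.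

For both members the reaction energy is taken between the separate, relaxed molecules of the two sides, right-hand side less left-hand side; two reaction energies within 1.0 kcal/mol of each other are too close to call; otherwise the more negative one is named as the lower; the level B3LYP-D3(BJ)/def2-SVP and the gas phase are common to the four reaction energies; the four numbers rest on the structures optimised at B3LYP-D3(BJ)/def2-SVP, on which the harmonic frequencies are computed at the same level; free energy is meant at 298.15 K, with each molecule as an ideal gas at 1 atm; where one molecule becomes two, vibration is traded for the free motion of a further molecule, and the entropy so gained puts the reaction energy in free energy below the electronic one.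

For the reaction energy in electronic energy the calculation returns -47.9 kcal/mol for the trimethylsilyl member and -53.6 kcal/mol for the chloro member; the difference comes to 5.7 kcal/mol, and the lower value belongs to the chloro member.

The trimethylsilyl member's reaction energy in free energy amounts to -61.9 kcal/mol, the chloro member's to -66.8 kcal/mol, so that the chloro member lies 4.9 kcal/mol lower.

The difference, the chloro member's reaction energy less the trimethylsilyl member's, is what a formal exchange would cost or give: the chloro member's reaction forwards together with the trimethylsilyl member's backwards.

The shifts from electronic energy to free energy are -14.0 kcal/mol (the trimethylsilyl member) and -13.2 kcal/mol (the chloro member); the difference was -5.7 kcal/mol and becomes -4.9 kcal/mol: a change of 0.8 kcal/mol.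

Within the class (326 counted pairs from 245 reactions), the median shift of a reaction energy is 13.4 kcal/mol in size, the median change of a difference 0.4 kcal/mol; eight in ten differences change by 0.8 kcal/mol or less; ranking is possible in electronic energy for 247 pairs: in free energy the ranking comes out the same in 213, opposite in none, too close to call in 34; this pair was itself counted.

In the case of one more pair from this class, no correction is applied: the difference in electronic energy is taken over in free energy, and eight times out of ten that misses by 0.8 kcal/mol or less; in 213 of the 247 ranked pairs the lower member stays the same; single reaction energies are shifted at least twice as much, 13.4 kcal/mol against 0.4 kcal/mol in the median; whether the harmonic treatment is right in itself, these counts do not say.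

This pair's own difference changes by 0.8 kcal/mol between the two settings, within the rule's 0.8 kcal/mol; in electronic energy as in free energy, the lower reaction energy belongs to the chloro member.

How often such an estimate holds was counted on some computed cases of the class; for further cases it may hold less often.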